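Student: How high is the barrier in `O[C@@H]1c2ccccc2[C@H](N(CC#C)C[C:1]#[CH:5])C1.[N+:8](=[N-:6])=[N:7]Cc1ccc(F)cc1>>c1cc2c(cc1)[C@@H](O)C[C@H]2N(CC#C)C[c:1]1[n:6][n:8][n:7]([cH:5]1)Cc1ccc(F)cc1`, and how long are the new bonds at the saddle point?

Tutor: The forecaster thought of a thermal step with no catalyst, one concerted move. Read left to right, the step is a cycloaddition of an azide to a terminal alkyne that gives the 1,4-triazole.

Let us read the drawing slowly. C5 is the terminal alkyne carbon, the one bearing hydrogen, and C1 is the inner alkyne carbon, joined to a methylene group on the amine nitrogen. N7 is the azide nitrogen bonded to the benzyl methylene, N8 is the central azide nitrogen, and N6 is the terminal one. The new bonds are C5-N7 and C1-N6. The product holds a five-membered triazole ring. The second alkyne arm on the amine nitrogen stays as drawn.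

The forecaster was shown the structures, the bonds that change, the method and the questions, but no number. The forecaster expected the barrier to come mainly from bending the azide and the alkyne out of linearity. It reasoned that neither partner was specially activated. The forecaster judged the substituent on the alkyne to be only mildly electron-withdrawing. It reasoned that the methylene would insulate the fluorobenzyl group from the azide. Neither group should change the intrinsic barrier much, the forecaster concluded. The forecaster reasoned that an electronic energy would carry no zero-point or entropy penalty. It also thought the large partners would gain some dispersion attraction at the transition state, where the aryl ring and the indane-like framework could touch.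

The forecaster expected the two new bonds to differ only slightly. It reasoned that the unhindered terminal azide nitrogen would run slightly ahead, which should shorten C1-N6. It also reasoned that the unhindered terminal carbon C5 would be easier to approach, and that this should shorten C5-N7. The forecaster concluded that the terminal nitrogen's preference should win slightly, with C1-N6 the shorter of the two.

Now to the calculation. The neural network potential OrbMol v2 gave the geometries and energies. The potential approximates ωB97M-V/def2-TZVPD. Geometries and energies both carry a correction from a small network taught on related steps at the potential's target DFT level. Numbers mean gas-phase electronic energy, counted from the separate molecules.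

So how high is the climb? The calculation arrives at an activation barrier of 14.0 kcal/mol. The blind guess of 19.0 kcal/mol for the barrier was 5.0 kcal/mol too high. For the whole step, the computed figure is an energy of reaction of -77.7 kcal/mol between the separate, relaxed molecules of both sides. One starting conformer underlies the barrier.

Next, look inside the transition state. GFN2-xTB yielded charges and Wiberg bond orders. The alkyne carbons show a C5-C1 bond order of 2.58 at the saddle point. The azide chain has an N7-N8 bond order of 1.45 and an N8-N6 bond order of 2.11. The new bonds appear with a C5-N7 bond order of 0.27 and a C1-N6 bond order of 0.26.

For comparison, the triazole ring has a C5-N7 separation of 1.35 Å at the end of the path and a C1-N6 distance of 1.36 Å in the path's last minimum. The saddle point shows a C5-N7 separation of 2.12 Å. The guess of 2.21 Å for C5-N7 came out 0.09 Å too long. On the other new bond, the optimised structure has C1-N6 of length 2.17 Å at the transition state. The forecast of 2.17 Å for C1-N6 proved right to the printed digit.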